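`C/[N:4]=[N+:5](/C)[O-:1].C[CH:7]=[CH2:6]`

Look first at the ring of atoms in which the bonds change: N4, N5, O1, C6 and C7, five atoms in all, and in the endo transition state we follow here they form that ring. Where do they come from? Three sit in `C/[N:4]=[N+:5](/C)[O-:1]`. N4 carries a methyl group and is double-bonded to N5; N5 carries the second methyl group and the formal positive charge, and is joined to O1, which carries the formal negative charge. The other two sit in the alkene `[CH2:6]=[CH:7]C`: C7 carries a methyl group, and C6 is the methylene end.

Now read off what has to happen on the way to `C[C@@H:7]1[CH2:6][O:1][N:5](C)[N:4]1C`. Two bonds form, N4-C7 and O1-C6. N4-N5 drops to a single bond, and C7-C6 drops to a single bond. In the product the ring is closed: O1 stands between N5 and C6, and C7 stands between C6 and N4.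

That leaves you two questions. Where on the path does the transition state lie? And do N4-C7 and O1-C6 change together, or one after the other?

Two conventions for the walk. What follows is electronic energy at B3LYP-D3(BJ)/def2-SVP in the gas phase wherever nothing else is named, with each barrier counted from the complex of the two partners. Likewise, bond orders are Wiberg bond orders in the IAO basis.

So where is the transition state? The transition state lies at 52% of the stretch of the path in which the bonds change, and judged by how far the bond changes have come, the transition state is central. What do you look at there? Look at the two gaps that are closing, from N4 to C7 and from O1 to C6. At 52% of the stretch of the path in which the bonds change the electronic energy at B3LYP-D3(BJ)/def2-SVP in the gas phase is 29.7 kcal/mol above the complex of the two partners, with N4-C7 at 2.05 Å (bond order 0.46), O1-C6 at 1.99 Å (0.45).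

How much does it cost to get up there? In the calculation the climb comes out as a 29.7 kcal/mol barrier in electronic energy above the complex of the two partners at B3LYP-D3(BJ)/def2-SVP in the gas phase. Beside it stands a 33.4 kcal/mol barrier in electronic energy above the complex of the two partners at ωB97M-V/def2-TZVP//B3LYP-D3(BJ)/def2-SVP in the gas phase.

Now walk on toward the product end. Keep your eye on the same two distances, and on the bond orders next to them, as the new ring comes into being near the end of the stretch. At 97% of the stretch of the path in which the bonds change the electronic energy at B3LYP-D3(BJ)/def2-SVP in the gas phase is 1.3 kcal/mol above the complex of the two partners, with N4-C7 at 1.60 Å (bond order 0.91), O1-C6 at 1.55 Å (0.90).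

On to the second question. How do the two new bonds keep pace? Take each one in turn. N4-C7 reaches half of its change at 54% of the stretch of the path in which the bonds change, and O1-C6 reaches half of its change at 55% of that stretch. And how many stages does the path have? Along the path the bonds change in one stage, and along the path N4-C7 and O1-C6 change together.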